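Which groups sit on the reacting atoms, and which stand next to them? The reaction as drawn is `O=[C:6]=[CH:5]Cl.FC(F)(F)c1ccc([CH:7]=[O:4])cc1>>O=[C:6]1[C@H:5](Cl)[C@H:7](c2ccc(C(F)(F)F)cc2)[O:4]1`.

The step drawn here, read from left to right, is a [2+2] cycloaddition of a ketene with a carbonyl compound to a beta-lactone.

What does the ketene bring? C6 is its carbonyl carbon: it carries a double bond to the terminal oxygen and a double bond to C5, and it bears no hydrogen. C5 is the other end of the carbon-carbon double bond, and it bears one hydrogen and one chlorine atom. The chlorine therefore stands directly on a reacting atom.

What does the aldehyde bring? C7 is the formyl carbon: it bears one hydrogen, a benzene ring and a double bond to O4. O4 has no other neighbour. The trifluoromethyl group stands on the benzene ring, para to the ring carbon that holds C7, so it sits on neither reacting atom.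

Which bonds change? Two bonds form, both between the two molecules. C5-C7 joins the chlorine-bearing carbon of the ketene to the formyl carbon. C6-O4 joins the carbonyl carbon of the ketene to the aldehyde oxygen. Inside the ketene, C5-C6 drops to a single bond. Inside the aldehyde, C7-O4 drops to a single bond. The terminal oxygen on C6 keeps its double bond, and the chlorine, the benzene ring and the trifluoromethyl group keep their bonds as drawn.

What is new in the product? It holds a four-membered ring of three carbons and one oxygen, with the carbonyl group as a ring member, chlorine on C5 and the aryl group on C7. Both C5 and C7 are stereocentres, each drawn with a defined configuration.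

Both barriers count from the separated molecules, at B3LYP-D3(BJ)/def2-SVP in the gas phase, with geometries and harmonic frequencies of that level; in this class two molecules meet at the saddle point.

Zero-point energy is what a molecule's vibrations keep at absolute zero; a barrier takes in its change from starting point to saddle point.

12.6 kcal/mol in electronic energy, 13.9 kcal/mol with zero-point energy: a correction of +1.3 kcal/mol.

Four in five of 380 counted reactions of the class show a correction from +1.2 kcal/mol to +1.9 kcal/mol, median +1.6 kcal/mol.

Among these reactions a correction of +1.6 kcal/mol brought the electronic barrier to the one with zero-point energy, within a margin of 0.4 kcal/mol, in at least four cases in five.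

12.6 kcal/mol plus 1.6 kcal/mol makes 14.2 kcal/mol; computed: 13.9 kcal/mol; the gap, 0.3 kcal/mol, lies inside the margin.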